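Let us start with what is drawn on the board. The reactant is `[H]/[N:1]=[C:2](/C(N)=O)[CH:4](N)[OH:7]`. N1 is an imine nitrogen carrying one hydrogen, doubly bonded to C2. C2 bears a carboxamide group and is joined to C4. C4 carries a hydrogen, an amino group and the hydroxyl oxygen O7. The product is `NC(=O)[C:2]1([OH:7])[NH:1][CH:4]1N`, a three-membered ring made of C2, N1 and C4, with the hydroxyl group now on C2.

So three bonds are redrawn. C4-N1 forms and gives the ring. C2-O7 forms. C4-O7 breaks. The double bond C2-N1 drops to a single bond. The reacting atoms N1, C2, C4 and O7 make up a ring of four atoms at the transition state.

What would one expect from the structures alone? The forecaster pictured an internal displacement in which the lone pair on N1 should attack C4 and push the hydroxyl group out. It reasoned that the amino group on C4 would support positive character there as the oxygen leaves, so that the displacement at C4 could run ahead of the capture of oxygen at C2. The forecaster expected ring closure to come before the loss of the old carbon-oxygen bond, and it expected the new carbon-oxygen bond only once the ring was closed. That should give two recognizable stages over a single saddle. The saddle was expected near the middle, since the forecaster pictured a partly made ring with the oxygen between its two carbons. The forecaster thought that the cost would be high, since a small ring is built and a hydroxyl group is moved with nothing around to help.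

Now we walk the path from the reactant end. Two conventions before any number: bond orders are Wiberg bond orders in the IAO basis, and the level is B3LYP-D3(BJ)/def2-SVP in the gas phase and the energies are given in electronic energy, unless something else is named; a barrier is counted from the minimum at the reactant end of the path.

We look at the oxygen and its two carbons, and at the distance between nitrogen and C4. The calculation gives a point where at 24% of the stretch of the path in which the bonds change the electronic energy at B3LYP-D3(BJ)/def2-SVP in the gas phase is 40.5 kcal/mol above the minimum at the reactant end of the path, with C4-N1 at 2.46 Å (bond order 0.04), C2-O7 at 1.95 Å (0.21), C4-O7 at 1.98 Å (0.46).

Where is the top of the path? The calculation finds that the transition state lies at 41% of the stretch of the path in which the bonds change. On that position: the blind forecast that the transition state would be central holds: judged by how far the bond changes have come, the transition state is central.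

How high is it? For the climb the calculation gives a barrier of 50.5 kcal/mol in electronic energy above the minimum at the reactant end of the path at B3LYP-D3(BJ)/def2-SVP in the gas phase. Beside it stands a barrier of 51.4 kcal/mol in electronic energy above the minimum at the reactant end of the path at ωB97M-V/def2-TZVP//B3LYP-D3(BJ)/def2-SVP in the gas phase. On the height: the blind forecast of 45.0 kcal/mol for the barrier in electronic energy above the minimum at the reactant end of the path at B3LYP-D3(BJ)/def2-SVP in the gas phase came out 5.5 kcal/mol too low.

Beyond the top, what is there to watch? The oxygen again, and above all the pair that has to close the ring. The calculation gives a point where at 74% of the stretch of the path in which the bonds change the electronic energy at B3LYP-D3(BJ)/def2-SVP in the gas phase is 39.9 kcal/mol above the minimum at the reactant end of the path, with C4-N1 at 2.10 Å (bond order 0.49), C2-O7 at 1.43 Å (0.89), C4-O7 at 2.43 Å (0.05).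

Do the bonds change one after the other? For the two bonds to oxygen, along the path C4-O7 changes before C2-O7. For the new bond to oxygen and the ring bond, along the path C2-O7 changes before C4-N1. On the sequence: the blind forecast that C4-N1 would change before C4-O7 along the path does not hold: along the path C4-N1 lags behind C4-O7. The forecast that C2-O7 would form only once the ring was closed does not hold either.

That leaves the question of how the path is divided. On its shape: the forecast that the path would run in two stages does not hold: the path runs in one stage.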